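Two new bonds have to be made in `Br/[CH:5]=[CH:1]/[CH:7]=[CH2:4].O=C1CCC[C:8](Cl)=[CH:3]1>>O=C1CCC[C@@:8]2(Cl)[C@@H:5](Br)[CH:1]=[CH:7][CH2:4][C@@H:3]12`: C4-C3 and C5-C8. In the same step C3-C8 drops to a single bond, C4-C7 drops to a single bond, C1-C5 drops to a single bond, and C7-C1 rises to a double bond. The diene `[CH2:4]=[CH:7]/[CH:1]=[CH:5]/Br` brings C4 at its methylene end and C5, which carries the bromine, at the other end. The ring partner `O=C1[CH:3]=[C:8](Cl)CCC1` brings C3, the ring carbon bonded to the ketone carbon, and C8, which carries the chlorine. The product `O=C1CCC[C@@:8]2(Cl)[C@@H:5](Br)[CH:1]=[CH:7][CH2:4][C@@H:3]12` has its two halogens on neighbouring carbons, C5 and C8, and three stereocentres, at C3, C5 and C8.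

The step drawn here, read from left to right, is a Diels-Alder reaction.

At the saddle point the reacting atoms form a ring of six atoms, and the shape is endo: the rest of the dienophile's ring, the ring that holds C3 and C8, points towards the diene's two inner carbons, C7 and C1. The saddle point and the minima on both sides were optimised at B3LYP-D3(BJ)/def2-SVP, and every other level here is a single point on those geometries. How high is the barrier at the geometry's own level? What number does each other level put on this same saddle point, and what does each make of the reaction energy?

Energies are given in electronic energy at B3LYP-D3(BJ)/def2-SVP in the gas phase and a barrier is counted from the separated molecules, unless something else is named. Start with the geometry's own level, which shows a 16.1 kcal/mol barrier in electronic energy above the separated molecules at B3LYP-D3(BJ)/def2-SVP in the gas phase. For the whole step the calculation has a -40.9 kcal/mol reaction energy in electronic energy between the separate, relaxed molecules of the two sides at B3LYP-D3(BJ)/def2-SVP in the gas phase.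

The first single point carries a 30.6 kcal/mol barrier in electronic energy above the separated molecules at B3LYP/def2-SVP//B3LYP-D3(BJ)/def2-SVP in the gas phase. Its figure for the whole step is a -26.7 kcal/mol reaction energy in electronic energy between the separate, relaxed molecules of the two sides at B3LYP/def2-SVP//B3LYP-D3(BJ)/def2-SVP in the gas phase. In electronic energy in the gas phase, the change from B3LYP-D3(BJ)/def2-SVP to B3LYP/def2-SVP//B3LYP-D3(BJ)/def2-SVP raises the barrier, counted from the separated molecules, by 14.5 kcal/mol.

The next two single points share a functional and differ in basis set. The first of these has a 19.6 kcal/mol barrier in electronic energy above the separated molecules at M06-2X/6-31G(d)//B3LYP-D3(BJ)/def2-SVP in the gas phase, paired with a -43.7 kcal/mol reaction energy in electronic energy between the separate, relaxed molecules of the two sides at M06-2X/6-31G(d)//B3LYP-D3(BJ)/def2-SVP in the gas phase. In electronic energy in the gas phase, the change from B3LYP-D3(BJ)/def2-SVP to M06-2X/6-31G(d)//B3LYP-D3(BJ)/def2-SVP raises the barrier, counted from the separated molecules, by 3.5 kcal/mol. The second of the pair has a 23.3 kcal/mol barrier in electronic energy above the separated molecules at M06-2X/def2-TZVP//B3LYP-D3(BJ)/def2-SVP in the gas phase, paired with a -36.9 kcal/mol reaction energy in electronic energy between the separate, relaxed molecules of the two sides at M06-2X/def2-TZVP//B3LYP-D3(BJ)/def2-SVP in the gas phase. In electronic energy in the gas phase, the change from B3LYP-D3(BJ)/def2-SVP to M06-2X/def2-TZVP//B3LYP-D3(BJ)/def2-SVP raises the barrier, counted from the separated molecules, by 7.2 kcal/mol.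

The remaining two single points each bring a functional of their own. One shows a 20.8 kcal/mol barrier in electronic energy above the separated molecules at ωB97X-D/def2-SVP//B3LYP-D3(BJ)/def2-SVP in the gas phase, paired with a -45.6 kcal/mol reaction energy in electronic energy between the separate, relaxed molecules of the two sides at ωB97X-D/def2-SVP//B3LYP-D3(BJ)/def2-SVP in the gas phase. In electronic energy in the gas phase, the change from B3LYP-D3(BJ)/def2-SVP to ωB97X-D/def2-SVP//B3LYP-D3(BJ)/def2-SVP raises the barrier, counted from the separated molecules, by 4.7 kcal/mol. The other shows a 23.4 kcal/mol barrier in electronic energy above the separated molecules at ωB97M-V/def2-TZVP//B3LYP-D3(BJ)/def2-SVP in the gas phase, paired with a -40.2 kcal/mol reaction energy in electronic energy between the separate, relaxed molecules of the two sides at ωB97M-V/def2-TZVP//B3LYP-D3(BJ)/def2-SVP in the gas phase. In electronic energy in the gas phase, the change from B3LYP-D3(BJ)/def2-SVP to ωB97M-V/def2-TZVP//B3LYP-D3(BJ)/def2-SVP raises the barrier, counted from the separated molecules, by 7.3 kcal/mol.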